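I start at the drawing. `O=C(NO)c1cn[c:3]([C:6]2([c:2]3ccccc3)[CH2:8][CH2:1][C:4]([F:7])([F:9])[CH2:5][CH2:10]2)nc1` I begin at the far end, at the hydroxamic acid tail: a carbonyl carbon, then a nitrogen that carries a hydroxyl group. That tail sits on a pyrimidine ring. I walk around the pyrimidine to C3, the carbon between its ring nitrogens. C3 is bonded to C6. C6 also holds a phenyl group through C2. From C6 I follow the saturated ring through C8, C1, C4, C5 and C10, and I come back to C6. C4 carries F7 and F9. The moving part is C6-C8-C1-C4-C5-C10. What happens here is a cyclohexane ring passing out of its chair. The chair is the one in which C3 on C6 is axial, C2 on C6 is equatorial, F9 on C4 is equatorial and F7 on C4 is axial. The source of both geometries and energies is the neural network potential OrbMol v2.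

The forecaster saw the pyrimidine lying over the ring with little clash against the axial hydrogens on C1 and C5, its ring nitrogens flanking the attachment point, and took this chair as probably the better one, a relaxed start with little to gain from leaving. The plain cyclohexane ring served as the baseline. The fluorine pair on C4 was thought to bring both the barrier and the twist-boat slightly down, with short bonds and an opened angle easing torsion about C4, cheap eclipsing of fluorine against hydrogen, and F7 giving up a mild contact across the ring. C6 was read as working both ways: its aryl groups eclipsing ring hydrogens added a little if C6 lay in the flattened segment, yet the path could put the flattening near C4 and spare C6. In the twist-boat, the aryl pair was pictured as easing its crowding somewhat. The hydroxamic acid tail was left as a spectator, and the aryl groups were allowed modest rotation. The forecast settled on a barrier a little under that of the plain ring.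

Now I open the calculation. Where does the ring go? The ring begins as a chair and ends as a twist-boat. At the saddle point the total pucker of the ring comes to 0.56 Å; it is 0.56 Å in the chair and 0.73 Å in the twist-boat. Counting starts at the starting form, in gas-phase electronic energy, save where noted. This step carries a 9.4 kcal/mol barrier in electronic energy. The barrier belongs to a single initial conformer. How far off was the forecast on this climb? The guess for the barrier in electronic energy, 9.8 kcal/mol, was 0.4 kcal/mol too high. The potential aims to copy ωB97M-V in def2-TZVPD. Now I look at where the step lands. The step ends 6.2 kcal/mol above its start in electronic energy. For the end minus the start in electronic energy the guess was 5.0 kcal/mol, 1.2 kcal/mol too low. I also read off 3.2 kcal/mol in electronic energy for the reverse step. My notes then gain a barrier of 9.6 kcal/mol in free energy at 298 K, low modes after Grimme. In free energy at 298 K, the end minus the start is 6.1 kcal/mol. One claim from the start of the forecast still stands open in my notes. Whether this chair is the lower of the two was not computed. My map ends at this single path. Other ways out of this chair, and the other chair, were not computed.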